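`C/[N:3]=[CH:7]/[C:5](CC#N)=[C:6](/C)[CH3:2]`

Note to self, read the drawing carefully here. N3 carries a methyl group, C5 carries a cyanomethyl group with the cyano group one methylene carbon away from C5, and C6 carries a methyl group beside C2, the methyl carbon that holds H2. The step as drawn is `C/[N:3]=[CH:7]/[C:5](CC#N)=[C:6](/C)[CH3:2]>>C[NH:3]/[CH:7]=[C:5](/CC#N)[C:6](C)=[CH2:2]`. As drawn, from left to right, this step is a [1,5] sigmatropic shift of hydrogen from a methyl group, cis to the imine carbon and facing the lone pair of nitrogen, to the nitrogen of a 1-azadiene, giving a dienamine.

On the left stands an open-chain imine: N3 is double-bonded to C7, C7 is singly bonded to C5, and C5 is double-bonded to C6. N3 holds no hydrogen on this side, only its methyl group and C7. On the right stands the dienamine, an isomer of the left-hand molecule, and neither side has a formal charge. One bond forms and one breaks as drawn: H2 passes from C2 to N3, H2-N3 is the new bond, and H2-C2 is lost. C2 ends up as a methylene end. C7-N3 drops to a single bond, and C5-C7 rises to a double bond. C6-C5 drops to a single bond, and C2-C6 rises to a double bond.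

The geometries come from B3LYP-D3(BJ)/def2-SVP and stay the same at both levels; by reaction energy is meant the difference between the reactant and the product, each at its lowest located minimum; the comparison is of electronic energies in the gas phase. At M06-2X/def2-TZVP this step's reaction energy is 4.9 kcal/mol; at ωB97M-V/def2-TZVP it is 5.9 kcal/mol; the shift is +1.0 kcal/mol. Over 71 counted steps of this class, shifts run from +0.7 kcal/mol to +1.4 kcal/mol in eight cases of ten, with a median of +1.1 kcal/mol; this step is among those counted and lies inside that span. On a further step of the class, add 1.1 kcal/mol to the value at M06-2X/def2-TZVP, and the result estimates its reaction energy at ωB97M-V/def2-TZVP, allowing 0.4 kcal/mol (how far the span above reaches from its median); the margin is on the shift between the two levels alone, not on how accurate either level is. This step by the rule: 4.9 kcal/mol plus 1.1 kcal/mol comes to 6.0 kcal/mol; the calculation at ωB97M-V/def2-TZVP has 5.9 kcal/mol; 0.1 kcal/mol apart, inside the margin.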